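`C[S@@+:5]([CH2-:2])[CH2:3][CH:8](C1CC1)C1CC1`

Two cyclopropyl groups sit on C8 and a methyl group sits on S5 in the reaction as drawn: `C[S@@+:5]([CH2-:2])[CH2:3][CH:8](C1CC1)C1CC1>>C[S:5][CH3:2].C1CC1[C:8](C1CC1)=[CH2:3]`. The step drawn here, read from left to right, is an alpha',beta elimination of a free sulfonium ylide over five centres, the ylide carbon taking the beta hydrogen, giving an alkene and a sulfide.

What is the molecule on the left? It is the single species `C[S@@+:5]([CH2-:2])[CH2:3][CH:8](C1CC1)C1CC1`, neutral as a whole and carrying two formal charges on neighbouring atoms. S5 bears the positive charge, and C2, a methylene carbon bonded to S5, bears the negative one. C3 is a second methylene carbon, and it links S5 to C8. H8 is the one hydrogen on C8.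

What stands on the right? There are two separate molecules, and neither carries a formal charge: the sulfide `C[S:5][CH3:2]` and the alkene `C1CC1[C:8](C1CC1)=[CH2:3]`.

Where does each labelled atom end up? S5 and C2 stay bonded to each other in the sulfide, where C2 is now a methyl carbon that includes H8. C3 and C8 end up in the alkene, with C3 as its methylene end and C8 as the carbon bearing the cyclopropyl groups.

Which bonds change? H8-C2 is the new bond on the product side. H8-C8 breaks, and C3-S5 breaks as well. C8-C3 rises to a double bond.

The class is one in which one molecule becomes two; for both reaction energies the reactant side's energy is taken off the product side's: a difference between the separate, relaxed molecules of the two sides; the geometries, the harmonic frequencies and the energies all come from one level, B3LYP-D3(BJ)/def2-SVP in the gas phase. In electronic energy the reaction energy is -32.2 kcal/mol, with zero-point energy -33.3 kcal/mol: this step's correction comes to -1.1 kcal/mol.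

Zero-point energy is what vibrations hold even at absolute zero; where one molecule splits, some of its vibrations turn into translation and rotation of the two parts, which takes from the product side's zero-point energy. Across all classes, over 8,144 computed steps in which one molecule becomes two (none larger than 24 non-hydrogen atoms), around a median of -3.8 kcal/mol, four in five of the corrections lie from -5.0 kcal/mol to -2.4 kcal/mol; for a step whose class is not counted, that gives: electronic reaction energy less 3.8 kcal/mol, margin 1.4 kcal/mol.

The 50 steps counted for this class have their median correction at -1.2 kcal/mol, and four in five of the corrections lie between -1.7 kcal/mol and -1.0 kcal/mol; this step's own correction lies inside that range. With the class known, take 1.2 kcal/mol off a further step's electronic reaction energy to get the one with zero-point energy, with a margin of 0.5 kcal/mol, as far as that range reaches from the median; both margins are on the correction between the two kinds of energy, neither on the level's own error.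

For this step the coarser estimate is -36.0 kcal/mol, the computed value -33.3 kcal/mol: 2.7 kcal/mol away, outside the coarser rule's margin of 1.4 kcal/mol. The class's rule yields -32.2 kcal/mol less 1.2 kcal/mol, that is -33.4 kcal/mol, and leaves 0.1 kcal/mol to the computed -33.3 kcal/mol: inside the class's margin of 0.5 kcal/mol; on this step the class's rule is the closer of the two.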